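`CC(C)(C)[C:4]1=[C:1](C(F)F)[C:8](=[O:6])[C:2](=[O:3])[O:7]1`

The structures as drawn carry a tert-butyl group on C4 and a difluoromethyl group on C1: `CC(C)(C)[C:4]1=[C:1](C(F)F)[C:8](=[O:6])[C:2](=[O:3])[O:7]1>>CC(C)(C)[C:4]([C:1](C(F)F)=[C:8]=[O:6])=[O:7].[C-:2]#[O+:3]`. As drawn, from left to right, this step is a loss of carbon monoxide from a furan-2,3-dione to an alpha-oxoketene.

The reactant `CC(C)(C)[C:4]1=[C:1](C(F)F)[C:8](=[O:6])[C:2](=[O:3])[O:7]1` is a five-membered ring of C4, C1, C8, C2 and O7. C4 bears the tert-butyl group and is joined to C1 by the one carbon-carbon double bond of the ring. C4 is also bonded to the ring oxygen O7. C1 bears the difluoromethyl group, a carbon with two fluorines and one hydrogen, and is bonded to C8. C8 and C2 are adjacent carbonyl carbons: C8 carries O6 as a ketone, while C2 carries O3 and is bonded to O7, which makes C2 the carbonyl carbon of an ester linkage inside the ring. Two bonds break, and both end at C2: O7-C2 and C2-C8. This opens the ring and detaches C2 with O3 as `[C-:2]#[O+:3]`, where C2-O3 is drawn as a triple bond. No new sigma bond forms between separate atoms. The other product, `CC(C)(C)[C:4](=[O:7])[C:1](=[C:8]=[O:6])C(F)F`, is an open chain. In it, O7-C4 rises to a double bond, and C4 now bears a ketone oxygen alongside the tert-butyl group. C1-C4 drops to a single bond. C8-C1 rises to a double bond, and C8 is now the central carbon of the ketene unit, with C8-O6 drawn double on both sides. C1 keeps the difluoromethyl group.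

On geometries from B3LYP-D3(BJ)/def2-SVP throughout: electronic energies in the gas phase, with barriers from the reactant at its lowest located minimum. At B3LYP-D3(BJ)/def2-SVP this step's barrier is 34.4 kcal/mol, at B3LYP-D3(BJ)/def2-TZVP 31.1 kcal/mol: a move by -3.3 kcal/mol. Of its class 219 steps are computed alike: for them that move has a median of -3.4 kcal/mol, and eight of ten lie between -4.3 kcal/mol and -2.9 kcal/mol: this step lies inside that span. A next step of this class computed alike: its barrier at B3LYP-D3(BJ)/def2-SVP plus the class's median, give or take 0.9 kcal/mol, is what to expect at B3LYP-D3(BJ)/def2-TZVP: it held in eight of ten or more of these steps. For this step too the sum came within the allowance: 31.0 kcal/mol, 0.1 kcal/mol from its barrier at B3LYP-D3(BJ)/def2-TZVP.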